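Take the bonds you have to make and break here: `[H]/[N:6]=[CH:3]/[C:5](O)=[C:9]=[O:1]>>O[C:5]([CH:9]=[O:1])=[C:3]=[NH:6]`. C9-H3 has to form and C3-H3 has to break. What changes in this step is this: a carbon-hydrogen bond forms, a carbon-hydrogen bond breaks, a carbon-carbon single bond becomes a double bond and a carbon-carbon double bond becomes a single bond; the class of this step holds steps that start from one molecule, taken from a public data set and computed anew, that share one pattern of such changes with it. For the class it counts which bonds change and which of them share an atom, nothing else in the molecule; no member has more than 8 non-hydrogen atoms.

What is the starting molecule? It is an open chain, an imine joined to a ketene. At one end, N6 carries its own hydrogen and a double bond to C3. C3 bears H3 and a single bond to C5. C5 carries the hydroxyl group and a double bond to C9, and C9 has a double bond to O1 and bears no hydrogen. Does either drawing hold a ring? Neither does: both molecules are open chains.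

Where does H3 end up? It leaves C3 and is bonded to C9, with C5 between those two carbons. At the saddle point, four of the six named atoms form a ring, and the other named atoms lie outside it. And the carbon skeleton? C5-C3 rises to a double bond, and C5-C9 drops to a single bond.

The product is `[NH:6]=[C:3]=[C:5](O)[CH:9]=[O:1]`, a ketenimine and an aldehyde in one molecule. C3 now bears no hydrogen and stands between two double bonds, one to C5 and one to N6. C9 now bears the former H3 and is the aldehyde carbon.

B3LYP-D3(BJ)/def2-SVP for energies, geometries and harmonic frequencies alike, an ideal gas at 298.15 K and 1 atm; in this class one molecule passes through the saddle point, and barriers count from the minimum at the reactant end of the path. A free energy of activation holds more than the electronic barrier: the changes in zero-point energy and thermal enthalpy, and the entropy change times minus the temperature. This step's barrier is 41.4 kcal/mol in electronic energy and 37.4 kcal/mol in free energy: a correction of -4.0 kcal/mol. The class is counted over 194 steps: their median correction is -3.8 kcal/mol, and four in five of them fall between -4.5 kcal/mol and -2.9 kcal/mol; the step told here lies inside that range. To estimate a further step of this class, take 3.8 kcal/mol off its electronic barrier and expect to be within 0.9 kcal/mol, as for at least four in five counted steps. 41.4 kcal/mol less 3.8 kcal/mol leaves 37.6 kcal/mol; computed: 37.4 kcal/mol; the gap, 0.2 kcal/mol, lies inside the margin.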